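On seeing `[H]/N=[C:5]([C:1](=O)O)/[CH:4]=[N:9]/C>>C[N:9]([C:1](=O)O)[CH:4]=[C:5]=N` the forecaster pictured the carboxyl carbon C1 sliding from one end of a three-atom span to the other.

Read the drawing from the left. C5 carries the carboxyl group through C1, holds a double bond to an imine nitrogen with one hydrogen on it, and is joined by a single bond to C4. C4 carries one hydrogen and holds a double bond to N9, and N9 bears a methyl group. On the right the carboxyl group sits on N9, C4 is double bonded to C5, and C5 is double bonded to the end nitrogen, which keeps its hydrogen. So C1-C5 breaks, C1-N9 forms, C5-C4 rises to a double bond and C4-N9 drops to a single bond.

The forecaster judged that a ketenimine product and the loss of the conjugated chain should make the step clearly uphill. It reasoned that an uphill step should have a transition state resembling the product. It concluded that the transition state should be late, with C1-C5 already stretched and C1-N9 already rather short.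

The forecaster argued that C1 would have to bond to both ends of the span at once through a four-membered arrangement. It thought that the carbonyl oxygen lone pairs and the lone pair on N9 should ease this somewhat. It expected that ease to be outweighed by the four-membered geometry, the lost conjugation and the new cumulene, and it guessed a barrier typical of difficult rearrangements that need strong heating.

Now to the computed path. Barriers are counted from the minimum at the reactant end of the path; unless something else is named they are given in electronic energy, in the gas phase, at ωB97M-V/def2-TZVP//B3LYP-D3(BJ)/def2-SVP. On its shape, the path has a single stage. For the carboxyl shift from C5 to N9, the calculation gives a barrier in electronic energy above the minimum at the reactant end of the path at ωB97M-V/def2-TZVP//B3LYP-D3(BJ)/def2-SVP in the gas phase that comes to 61.1 kcal/mol. The blind forecast of 42.0 kcal/mol for the barrier in electronic energy above the minimum at the reactant end of the path at ωB97M-V/def2-TZVP//B3LYP-D3(BJ)/def2-SVP in the gas phase was 19.1 kcal/mol too low. The step as a whole carries a reaction energy in electronic energy between the minima at the two ends of the path at ωB97M-V/def2-TZVP//B3LYP-D3(BJ)/def2-SVP in the gas phase that comes to 3.6 kcal/mol.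

With the energy in hand, the next question is what the structure at the top looks like. The atoms C1, C5, C4 and N9 form a ring of four atoms at the transition state. Take the new bond. The product carries C1-N9 at 1.37 Å at the product end of the path, and the optimised saddle point has C1-N9 at 1.52 Å at the transition state. The forecast of 1.85 Å for C1-N9 was 0.33 Å too long.

Now the bond that goes. The reactant has C1-C5 at 1.53 Å at the reactant end of the path, and the saddle point has C1-C5 at 2.07 Å at the transition state. On this distance, the forecast of 2.15 Å for C1-C5 was 0.08 Å too long, which counts as a hit.

Bond orders come next, and with them charges. The bond orders are of Wiberg's kind, in the IAO basis and the charges are IAO charges, at B3LYP-D3(BJ)/def2-SVP. Around the ring, the saddle point has a C1-N9 bond order of 0.80 at the transition state and a C1-C5 bond order of 0.38. Along the chain it has a C5-C4 bond order of 1.25 and a C4-N9 bond order of 1.53. On C5, the atom that gives up the carboxyl group, the calculation has a charge of 0.11 e on C5 at the reactant end of the path and a charge of -0.04 e on C5 at the transition state.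

How far along are the two bonds that form and break? C1-N9 has made 69% of its change in bond order, and C1-C5 has made 60% of its change in bond order. The two forming and breaking bonds have made 65% of their change in bond order on average. The same structure has a synchronicity of 0.93 at the transition state. On the position of the saddle point along the path, the blind forecast that the transition state would be late holds: the saddle point is late.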